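Study note, one fragmentation step. What the forecaster could see: the structures, the bonds that change, the level, the medium and what was asked. What it could not see: any number of the calculation.

The reaction as drawn: `CC(=O)OCc1ccc(-[c:4]2[n:3][s:2][c:6](=O)[o:9]2)s1>>CC(=O)OCc1ccc([C:4]#[N+:3][S-:2])s1.O=[C:6]=[O:9]`.

As drawn, from left to right, this step is a loss of carbon dioxide from a 1,3,4-oxathiazol-2-one to a nitrile sulfide.

Reading the left side, walk round the five-membered ring: C4, N3, S2, C6, O9, and back to C4. C6 carries a carbonyl oxygen outside the ring. C4 carries a thiophene ring, and the thiophene carries a methylene arm ending in an acetate ester. Careful with the two sulfurs: S2 sits in the five-membered heterocycle, and the thiophene sulfur has no label. The ester and the thiophene have no labelled atoms at all.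

Two ring bonds break, C4-O9 and S2-C6. The C6-O9 unit is then cut off from the ring atoms on both sides, so it leaves with the carbonyl oxygen as carbon dioxide. N3 and S2 stay bonded to each other, and C4 keeps its thiophene. On the right side, C4 and N3 are drawn with a triple bond, N3 has a formal plus and S2 a formal minus.

Now the forecast. The forecaster judged the nitrile sulfide to be a high-energy dipole. It reasoned that carbon dioxide would not fully pay for that dipole in electronic energy. The forecaster concluded that the products would lie above the reactant. A climb of that kind should give a late transition state with both ring bonds substantially stretched. The forecaster expected a barrier typical of fragmentations of this ring. For the distances, the forecaster pictured S2-C6 as a long and weak bond. It expected that bond to be stretched the most at the transition state. C4-O9 was thought to be still cleaving at that point. S2-C6 should therefore show the wider separation of the two at the saddle point.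

On to the energies. Barriers are counted from the reactant at its lowest located minimum; unless something else is named they are given in electronic energy, in the gas phase, at ωB97M-V/def2-TZVP//B3LYP-D3(BJ)/def2-SVP. For the two ends of the step the calculation has a reaction energy of 22.0 kcal/mol in electronic energy between the separate, relaxed molecules of the two sides at ωB97M-V/def2-TZVP//B3LYP-D3(BJ)/def2-SVP in the gas phase.

How high is the saddle point between them? The optimised structure has a single imaginary frequency of 427i cm-1. Its height comes out as a 42.2 kcal/mol barrier in electronic energy above the reactant at its lowest located minimum at ωB97M-V/def2-TZVP//B3LYP-D3(BJ)/def2-SVP in the gas phase. The blind forecast of 30.0 kcal/mol for the barrier in electronic energy above the reactant at its lowest located minimum at ωB97M-V/def2-TZVP//B3LYP-D3(BJ)/def2-SVP in the gas phase was 12.2 kcal/mol too low.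

How far apart are the ring atoms at that point? In the computed path the carbon-oxygen bond goes from C4-O9 at 1.37 Å at the reactant end of the path to C4-O9 at 2.04 Å at the transition state. The forecast of 1.90 Å for C4-O9 was 0.14 Å too short, which counts as a hit.

The sulfur-carbon bond runs from S2-C6 at 1.79 Å at the reactant end of the path to S2-C6 at 2.20 Å at the transition state. The forecast of 2.50 Å for S2-C6 was 0.30 Å too long. The guess that S2-C6 would be stretched the most does not hold: it shows the wider separation, as forecast, but C4-O9 has lengthened more.

Now the electrons. By bond order is meant the Wiberg bond order in the IAO basis, by charge the IAO charge, at B3LYP-D3(BJ)/def2-SVP. The saddle point has C4-O9 with a bond order of 0.27 at the transition state and S2-C6 with a bond order of 0.52. It also has C4-N3 with a bond order of 2.19 and C6-O9 with a bond order of 1.55.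

Next, the atoms, each taken from the reactant end to the saddle point. The carbon leaving with the oxygens shows C6 with a charge of 0.37 e at the reactant end of the path, then C6 with a charge of 0.52 e at the transition state. The ring oxygen shows O9 with a charge of -0.30 e at the reactant end of the path, then O9 with a charge of -0.43 e at the transition state. The heterocycle's sulfur shows S2 with a charge of 0.35 e at the reactant end of the path, then S2 with a charge of 0.11 e at the transition state. The carbon on the thiophene shows C4 with a charge of 0.32 e at the reactant end of the path, then C4 with a charge of 0.29 e at the transition state.

What does the motion across the saddle look like? In that mode, C4-O9 makes up 59% of the stretching of the two breaking bonds in the imaginary mode, and S2-C6 makes up 41% of the stretching of the two breaking bonds in the imaginary mode. The path runs in one stage. Along the path C4-O9 changes before S2-C6, and at the transition state, S2-C6 is less advanced than C4-O9.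

Last question: where on the path does the saddle point sit? C4-O9 has made 73% of its change in bond order at the transition state, and S2-C6 has made 50% of its change in bond order. The two breaking bonds have made 62% of their change in bond order on average. The blind forecast that the transition state would be late holds: the saddle point is late.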